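Question: for the step `COc1ccc(-[c:3]2[n:2][n:4](C)[c:9](=O)[o:7]2)cc1>>COc1ccc([C:3]#[N+:2][N-:4]C)cc1.O=[C:9]=[O:7]`, what is the barrier at each of two kinds of calculation on one set of geometries, where does the step stand among its class, and what is to be allowed for on a next step of that class?

Answer: in the reactant `COc1ccc(-[c:3]2[n:2][n:4](C)[c:9](=O)[o:7]2)cc1`, C3 carries a para-methoxyphenyl group and N4 carries a methyl group. C9, the ring neighbour of N4 and O7, carries a doubly bonded oxygen atom outside the ring. The step drawn here, read from left to right, is a loss of carbon dioxide from a 1,3,4-oxadiazol-2(3H)-one to a nitrile imine.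

The reactant holds one five-membered ring of two nitrogen atoms, two carbon atoms and one oxygen atom, joined to a benzene ring by a single bond. Around the five-membered ring the sequence runs C3, N2, N4, C9, O7 and back to C3. Two bonds break, C3-O7 and N4-C9, and both belong to this ring, which opens at those two places and gives two molecules. No bond forms between atoms that were apart in the reactant. C9 leaves with O7 and its outer oxygen atom as carbon dioxide `O=[C:9]=[O:7]`: C9-O7 rises to a double bond, and C9 now bears two double bonds to oxygen. The other product is the nitrile imine `C[N-:4][N+:2]#[C:3]c1ccc(OC)cc1`. C3-N2, a double bond in the drawn ring, is a triple bond here, and C3 bears this triple bond and the para-methoxyphenyl group. N2 bears a formal positive charge, and N4 bears a formal negative charge beside its methyl group.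

Geometries from B3LYP-D3(BJ)/def2-SVP; on them electronic energies in the gas phase, barriers from the reactant at its lowest located minimum. The barrier of this step: 53.3 kcal/mol at B3LYP-D3(BJ)/def2-SVP; 58.7 kcal/mol at ωB97M-V/def2-TZVP; the move, +5.4 kcal/mol. The class's own record, 54 steps computed alike: a median move of +5.6 kcal/mol, eight of ten from +5.1 kcal/mol to +6.7 kcal/mol: this step lies inside that span. A next step of this class computed alike: its barrier at B3LYP-D3(BJ)/def2-SVP plus the class's median, give or take 1.1 kcal/mol, is what to expect at ωB97M-V/def2-TZVP: it held in eight of ten or more of these steps. For this step the sum is 58.9 kcal/mol and the barrier at ωB97M-V/def2-TZVP 58.7 kcal/mol: 0.2 kcal/mol apart, within the allowance; without the median added the miss is 5.4 kcal/mol; this step is itself among the 54 steps counted.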